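A: The forecaster saw the structures, the bonds that change, the level and the medium, and it saw no number from the calculation.

B: So it had no energy and no distance in front of it. What is the step?

A: The step runs `CC(=O)/[CH:7]=[CH:4]/[CH:6]=[CH:9]/CCC[CH:5]=[CH2:8]>>CC(=O)[C@@H:7]1[CH2:8][C@H:5]2CCC[C@@H:9]2[CH:6]=[CH:4]1`

B: Read the left side for me.

A: It is an open chain. C7 bears the acetyl group and a double bond to C4. C4 is joined to C6, and C6 has a double bond to C9. From C9 three methylene carbons run to C5, and C5 has a terminal double bond to C8.

B: And what changes on the way to the right side?

A: C9-C5 forms and C7-C8 forms. C6-C4 rises to a double bond. C9-C6 drops to a single bond, C4-C7 drops to a single bond, and C5-C8 drops to a single bond. The product is a six-membered ring fused to a five-membered ring, and the three methylene carbons belong to the five-membered one. The acetyl group stays on C7.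

A: The step drawn here, read from left to right, is an intramolecular Diels-Alder reaction.

B: What did the forecaster make of that?

A: The forecaster reasoned that the acetyl group would draw electron density out of the diene. It expected the alkene, with only alkyl substitution, to be a plain partner. The forecaster thought that neither partner would be strongly polarized toward the other, and that this would push the barrier up. It reasoned that the tether would pay back part of the cost of bringing the two ends together.

B: And the two new bonds?

A: The forecaster mistook C7 for the more electron-deficient end of the diene, which with the acetyl group on C7 is the far end, C9. On that premise it expected the bond from C7 to the unsubstituted C8 to be the more advanced one. The forecaster reasoned that C9-C5 would lag and stay longer, since it would close the five-membered ring through the tether and join two substituted carbons.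

B: And the saddle point as a whole?

A: The forecaster concluded that the transition state would be central. It reasoned toward one figure for the barrier and one length for each new bond.

B: Now the calculation. How do the bonds change along the path?

A: Along the path the bonds change in one stage.

B: How high is the barrier?

A: The setting, unless another is named: electronic energy, ωB97X-D/def2-SVP//B3LYP-D3(BJ)/def2-SVP, the gas phase, with a barrier measured from the minimum at the reactant end of the path. In the calculation, on the geometries optimised at B3LYP-D3(BJ)/def2-SVP, the saddle point's and those of the minima on both sides, the barrier in electronic energy above the minimum at the reactant end of the path in the gas phase comes to 19.6 kcal/mol at B3LYP-D3(BJ)/def2-SVP, 24.9 kcal/mol at B3LYP/6-31G(d), 19.5 kcal/mol at B3LYP-D3(BJ)/6-31G(d), 24.2 kcal/mol at ωB97X-D/6-311+G(d,p) and 23.0 kcal/mol at ωB97X-D/def2-SVP. The blind forecast of 27.0 kcal/mol for the barrier in electronic energy above the minimum at the reactant end of the path at ωB97X-D/def2-SVP//B3LYP-D3(BJ)/def2-SVP in the gas phase turned out 4.0 kcal/mol too high.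

B: What lies at the far end of the path?

A: The step carries a reaction energy of -38.2 kcal/mol between the minima at the two ends of the path, in electronic energy at ωB97X-D/def2-SVP//B3LYP-D3(BJ)/def2-SVP in the gas phase.

B: Now the saddle point itself. Start with C9-C5.

A: The optimised saddle point has a C9-C5 distance of 2.15 Å at the transition state. The forecast of 2.35 Å for C9-C5 turned out 0.20 Å too long.

B: And C7-C8?

A: That structure has a C7-C8 distance of 2.29 Å. The forecast of 2.15 Å for C7-C8 turned out 0.14 Å too short, which counts as a hit.

B: Set the two side by side, and then give me the finished bonds.

A: C9-C5 at the transition state, 2.15 Å, is shorter than C7-C8, 2.29 Å. The forecast that C9-C5 would lag behind C7-C8 and stay longer does not hold. The path ends with a C9-C5 distance of 1.53 Å at the product end of the path and a C7-C8 distance of 1.56 Å.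

B: Lengths are one measure. What is the other?

A: By bond order is meant the Wiberg bond order in the IAO basis, by charge the IAO charge, at B3LYP-D3(BJ)/def2-SVP.

B: How far have the new bonds come on that measure?

A: The saddle point has C9-C5 with a bond order of 0.40 at the transition state and C7-C8 with a bond order of 0.35. C9-C5 stands at 40% of its change in bond order. C7-C8 stands at 36% of its change in bond order. On average the two forming bonds stand at 38% of their change in bond order. The calculation has a synchronicity of 0.95 at the transition state.

B: And the bonds that were already there?

A: Those stand at C6-C4 with a bond order of 1.44 at the transition state, C9-C6 with a bond order of 1.42 and C4-C7 with a bond order of 1.42, and the alkene has C5-C8 with a bond order of 1.49.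

B: Where, then, does the transition state stand on the path?

A: The blind forecast that the transition state would be central does not hold: the transition state is early.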